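A methyl carbonate group stands one methylene carbon away from the triple bond in `COC(=O)OC[C:4]#[CH:2].C[S:7][OH:8]>>COC(=O)OC[C:4](=[CH2:2])[S@@:7](C)=[O:8]`, and S7 carries a methyl group beside O8. As drawn, from left to right, this step is a syn addition of a sulfenic acid to an alkyne over five centres, giving the vinyl sulfoxide. In `[CH:2]#[C:4]COC(=O)OC`, C4 is the inner alkyne carbon, bonded to that methylene carbon, and C2 is the terminal one, which bears one hydrogen. In `C[S:7][OH:8]`, O8 bears H8 and is bonded to S7. Two bonds form, C2-H8 and C4-S7, and one breaks, O8-H8: H8 passes from O8 to C2, while S7 attaches to C4. C2-C4, drawn as a triple bond on the left, is drawn as a double bond in `[CH2:2]=[C:4](COC(=O)OC)[S@@:7](C)=[O:8]`. In that product C2 is a methylene end with two hydrogens, and C4 bears S7, the methylene carbon of the carbonate side chain and the double bond to C2. S7 is bonded there to C4, its methyl carbon and O8, with the sulfur-oxygen bond drawn double, and the drawing assigns S7 a defined configuration. Every barrier is taken from the separated molecules; the geometries are those optimised in the gas phase, and a solvent model enters by single-point energies on them; barriers are told in electronic energy, at B3LYP-D3(BJ)/def2-SVP. This step's barrier stands at 4.4 kcal/mol in the gas phase and at 8.2 kcal/mol in a conductor-like polarizable continuum model of acetonitrile: a change of +3.8 kcal/mol. In the class as counted, 338 steps, the same change of medium shifts the barrier by +3.0 kcal/mol in the median, and by +2.3 kcal/mol to +3.7 kcal/mol in eight of ten; this step is one of the counted; it lies above that span. With a further step of the class in view, to get the barrier in the conductor-like model of acetonitrile, add 3.0 kcal/mol to the one in the gas phase, plus or minus 0.7 kcal/mol, the farthest that the span runs from its median; no error of a continuum model is in that margin, only the spread of the shift. On the present step 4.4 kcal/mol plus 3.0 kcal/mol comes out at 7.4 kcal/mol, beside 8.2 kcal/mol computed in the conductor-like model of acetonitrile, so that 0.8 kcal/mol lies between the two, outside the margin; with nothing added the gap would be 3.8 kcal/mol.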